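The bonds to be made and broken are named by the labels in `C[O:5][C:8]Cc1cccc(F)c1.C[SiH3:6]>>C[O:5][C@@H:8](Cc1cccc(F)c1)[SiH2:6]C`: C8-Si6 and C8-H6 are new on the right-hand side, and Si6-H6 is gone.

As drawn, from left to right, this step is an insertion of a singlet carbene into the Si-H bond of a hydrosilane.

The left-hand reactant is the carbene, and C8 is its carbene carbon, drawn with two bonds and no hydrogen. O5 is the oxygen of the methoxy group on that carbon. The second group on C8 is a benzyl group, whose aromatic ring bears one fluorine meta to the methylene link. The other reactant is methylsilane, in which Si6 carries three hydrogens, and H6 is the one of these that moves. The right-hand side is one molecule, and the two reactants are joined in it at C8. That carbon now has four single bonds to four different atoms or groups, and the drawing gives this new stereocentre one defined configuration. Si6 carries two hydrogens on the product side, and the former H6 stands on C8. No atom carries a formal charge on either side of the drawing.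

Each reaction energy is the difference between the separate, relaxed molecules of the two sides: what the product side has, less what the reactant side has; the class is one in which two molecules become one; geometries, harmonic frequencies and energies are all computed at B3LYP-D3(BJ)/def2-SVP in the gas phase. In electronic energy the reaction energy is -75.4 kcal/mol, with zero-point energy -70.0 kcal/mol: this step's correction comes to +5.4 kcal/mol. Zero-point energy is what vibrations hold even at absolute zero; two molecules end as one, so free motion has turned into further vibrations, and the product side holds more zero-point energy. Whatever the class, over 22,029 computed steps in which two molecules become one, the largest with 28 non-hydrogen atoms, the median of the corrections is +4.5 kcal/mol and four in five fall between +3.4 kcal/mol and +5.6 kcal/mol; so a step of no known class is estimated by its electronic reaction energy plus 4.5 kcal/mol, with 1.1 kcal/mol as the margin. That margin comes from the classes counted, most of them cycloadditions, and holds less often outside them. Among 39 counted steps of this class the median correction is +5.0 kcal/mol; +4.4 kcal/mol to +5.6 kcal/mol holds four in five; this step's own correction lies inside that range. On a further step of the class the estimate of the reaction energy with zero-point energy is its electronic reaction energy plus 5.0 kcal/mol, give or take 0.6 kcal/mol, that range's farthest reach from its median; neither margin says how accurate a reaction energy is at this level: each measures the spread of the correction. On this step, by the count of molecules alone, -75.4 kcal/mol plus 4.5 kcal/mol gives -70.9 kcal/mol, 0.9 kcal/mol from the computed -70.0 kcal/mol: inside the count's margin of 1.1 kcal/mol. By the class's rule the estimate is -75.4 kcal/mol plus 5.0 kcal/mol, or -70.4 kcal/mol: a gap of 0.4 kcal/mol to the computed -70.0 kcal/mol, inside that rule's margin of 0.6 kcal/mol; here the class's rule comes nearer.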